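`O=[C:4]1[CH2:6][C@@:8](c2c(F)c(F)c(F)c(F)c2F)(C(F)(F)F)[O:7]1`

A pentafluorophenyl group and a trifluoromethyl group both sit on C8 of `O=[C:4]1[CH2:6][C@@:8](c2c(F)c(F)c(F)c(F)c2F)(C(F)(F)F)[O:7]1`, and the drawing fixes the configuration at that carbon. The aryl ring is joined to C8 through a carbon that bears no fluorine, and each of the other carbons of that ring bears one fluorine atom. The two remaining neighbours of C8 are O7 and C6. C6 is a methylene carbon with two hydrogens, and it links C8 to the carbonyl carbon C4. C4 carries a doubly bonded oxygen outside the ring, and its single bond to O7 leads back to C8. The molecule is a cyclic ester, and its ring holds four atoms: three carbons and one oxygen. In the reaction this ring comes apart into two molecules: C6-C4 breaks and C8-O7 breaks. One of the two is `O=[C:4]=[O:7]`, in which C4 bears its two oxygens alone and O7-C4 rises to a double bond. The other is `[CH2:6]=[C:8](c1c(F)c(F)c(F)c(F)c1F)C(F)(F)F`, in which C6-C8 rises to a double bond; C6 is now a terminal methylene end, and C8, with three neighbours, is no longer a stereocentre.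

33 reactions that we have computed ourselves make up a card (a summary in numbers, counted over reactions of one class) of this reaction's class: each is, as drawn, a loss of carbon dioxide from a beta-lactone ([2+2] cycloreversion to an alkene); they all start from a 4,4-disubstituted, 3-substituted, 4-substituted or 3,3,4-trisubstituted beta-lactone. Measured from the minimum at the reactant end of the path, every barrier here is an electronic energy at ωB97M-V/def2-TZVP//B3LYP-D3(BJ)/def2-SVP in the gas phase. Half of the card's barriers lie under 41.7 kcal/mol, half over it; the middle eight tenths reach from 34.9 kcal/mol to 47.1 kcal/mol. With each member left out in turn, the median of the others misses its barrier by 3.9 kcal/mol on the mean and comes within two kcal/mol for 21% of them. The estimate for this reaction is 41.4 kcal/mol: the median of the members beside it. This reaction's own calculation finds a barrier of 45.2 kcal/mol. That lies inside the span of the card's middle eight tenths. The estimate stands 3.8 kcal/mol too low, which is about as large as the 3.9 kcal/mol that the card errs by on the mean. At the saddle point, C6-C4 spans 1.68 Å to 1.75 Å over the card's middle eight tenths, is estimated at 1.73 Å and calculated at 1.75 Å; C8-O7 spans 2.19 Å to 2.30 Å over the card's middle eight tenths, is estimated at 2.23 Å and calculated at 2.19 Å.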